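`COC(=O)C[N+:3](=[CH2:7])[O-:5].CCOC[C:2]#[CH:6]`

The nitrone `COC(=O)C[N+:3](=[CH2:7])[O-:5]` is common to all four members of this series. Its carbon C7 is a bare methylene end, its N3 carries a methylene group that bears the ester group, and the formal charges stand on N3 (positive) and O5 (negative). The partner is always a terminal alkyne. Its C6 carries hydrogen, and its C2 carries a methylene group, and that methylene bears the group that varies. The ethoxy member has `CCOC[C:2]#[CH:6]`, the oxazol-2-yl member has `c1coc(C[C:2]#[CH:6])n1`, the methoxymethyl member has `COCC[C:2]#[CH:6]`, and the methoxycarbonyloxy member has `COC(=O)OC[C:2]#[CH:6]`.

The reaction is the same in each case, and for the ethoxy member it is drawn as `COC(=O)C[N+:3](=[CH2:7])[O-:5].CCOC[C:2]#[CH:6]>>CCOC[C:2]1=[CH:6][O:5][N:3](CC(=O)OC)[CH2:7]1`. Two bonds form, C7-C2 and O5-C6, and the reacting atoms make a ring of five atoms at the transition state. C7-N3 drops to a single bond, and C2-C6 drops to a double bond. The product is a new five-membered ring of O5, N3, C7, C2 and C6. The side chain with the ester group stays on N3, and the side chain with the varied group stays on C2.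

The variation therefore lies outside the reacting atoms: no reacting atom carries the varied group directly, and a methylene carbon always stands between it and C2. As drawn, the members fall into two groups by the atom that is bonded to this methylene. Two members are attached through oxygen. In the ethoxy member that oxygen carries an ethyl group, and in the methoxycarbonyloxy member it carries a carbonyl carbon that bears a methoxy group. The other two are attached through carbon. In the oxazol-2-yl member it is a ring carbon that stands between the ring oxygen and the ring nitrogen. In the methoxymethyl member it is a second methylene, so two methylene groups separate the ether oxygen from C2, against one in the ethoxy member.

How high is the barrier in each member? Do the two members attached through oxygen stand apart from the two attached through carbon, and does the extra methylene of the methoxymethyl member separate it from the ethoxy member?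

To put energies on these questions, unless the sentence names something else, read every energy as electronic energy at ωB97M-V/def2-TZVP on geometries from B3LYP-D3(BJ)/def2-SVP in the gas phase and every barrier as measured from the separated molecules. In rising order of the barrier in electronic energy above the separated molecules at ωB97M-V/def2-TZVP//B3LYP-D3(BJ)/def2-SVP in the gas phase: the methoxycarbonyloxy member, 9.4 kcal/mol, and the ethoxy member, 10.0 kcal/mol, and the oxazol-2-yl member, 10.3 kcal/mol, about the same; the methoxymethyl member, 12.7 kcal/mol. The series covers a range of 3.3 kcal/mol between the lowest and the highest value of the barrier in electronic energy above the separated molecules at ωB97M-V/def2-TZVP//B3LYP-D3(BJ)/def2-SVP in the gas phase in the series.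

Which other quantity changes from member to member along with the barrier? The reaction energy is the one to look at next. In rising order of the reaction energy in electronic energy between the separate, relaxed molecules of the two sides at ωB97M-V/def2-TZVP//B3LYP-D3(BJ)/def2-SVP in the gas phase: the oxazol-2-yl member, -55.3 kcal/mol, and the methoxycarbonyloxy member, -55.0 kcal/mol, and the methoxymethyl member, -54.3 kcal/mol, about the same; the ethoxy member, -53.1 kcal/mol.

The next questions concern the transition states themselves, and bond orders are Wiberg bond orders in the IAO basis and charges are IAO charges, at B3LYP-D3(BJ)/def2-SVP. Where on the path do these saddle points stand? The transition state is early in all four members.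

How far apart are the atoms of the two new bonds? The optimised structures of the two members attached through oxygen have 2.21 Å for C7-C2 and 2.13 Å for O5-C6 at the transition state of the ethoxy member, and 2.21 Å for C7-C2 and 2.13 Å for O5-C6 at the transition state of the methoxycarbonyloxy member. Those of the two attached through carbon have 2.23 Å for C7-C2 and 2.12 Å for O5-C6 at the transition state of the oxazol-2-yl member, and 2.19 Å for C7-C2 and 2.14 Å for O5-C6 at the transition state of the methoxymethyl member.

Has one of the two new bonds come further than the other in any member? At the transition state of the ethoxy member, C7-C2 and O5-C6 are about equally far along, and at the transition state of the methoxycarbonyloxy member, C7-C2 and O5-C6 are about equally far along. In the same way, C7-C2 and O5-C6 are about equally far along at the transition state of the oxazol-2-yl member, and at the transition state of the methoxymethyl member, C7-C2 and O5-C6 are about equally far along.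

What remains is the charge on the alkyne carbons. C2 is the reacting atom that bears the methylene group carrying the variation. The two members attached through oxygen show C2 with a charge of -0.10 e at the transition state of the ethoxy member, and C2 with a charge of -0.12 e at the transition state of the methoxycarbonyloxy member. The two attached through carbon show C2 with a charge of -0.09 e at the transition state of the oxazol-2-yl member, and C2 with a charge of -0.08 e at the transition state of the methoxymethyl member.

C6, the terminal carbon, is the partner of O5 in the new bond. Among the members attached through oxygen the calculation has C6 with a charge of -0.17 e at the transition state of the ethoxy member, and C6 with a charge of -0.15 e at the transition state of the methoxycarbonyloxy member. Among those attached through carbon it has C6 with a charge of -0.16 e at the transition state of the oxazol-2-yl member, and C6 with a charge of -0.18 e at the transition state of the methoxymethyl member.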